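Look at what sits on the two nitrogens in `C[C:8](=O)[N:3](C)/[CH:2]=[N:5]/c1cccnc1>>C[C:8](=O)[N:5](c1cccnc1)/[CH:2]=[N:3]/C`: N3 carries a methyl group and an acetyl group, and N5 carries a pyridine ring, with one ring carbon between the point of attachment and the ring nitrogen. As drawn, from left to right, this step is a 1,3-shift of an acyl group between the two nitrogens of an amidine. What links the two nitrogens? That is C2, which bears one hydrogen and is joined to N3 by a single bond and to N5 by a double bond. And what is C8? It is the carbonyl carbon of the acetyl group, bearing the carbonyl oxygen and a methyl group. Which bonds change, then? C8-N3 breaks and C8-N5 forms. N3-C2 rises to a double bond, and C2-N5 drops to a single bond. You can see what is new in the product, `C/[N:3]=[CH:2]/[N:5]([C:8](C)=O)c1cccnc1`: N5 now bears the acetyl group, the pyridine ring and C2 by single bonds, whereas N3 bears its methyl group and a double bond to C2. Barriers from the reactant at its lowest located minimum, in electronic energy, in the gas phase, on geometries optimised at B3LYP-D3(BJ)/def2-SVP. This step's barrier reads 39.8 kcal/mol at B3LYP/def2-SVP and 39.3 kcal/mol at B3LYP-D3(BJ)/def2-SVP, a move by -0.5 kcal/mol. The class's own record, 76 steps computed alike: a median move of -0.2 kcal/mol, eight of ten from -1.0 kcal/mol to +0.7 kcal/mol: this step lies inside that span. The class's median move is small, -0.2 kcal/mol, so it is the allowance that counts; for a next step of this class computed alike, add the class's median to its barrier at B3LYP/def2-SVP and allow 0.9 kcal/mol either way for the barrier at B3LYP-D3(BJ)/def2-SVP: of the steps counted, eight of ten or more bear that out. If nothing is added, this step's barrier at B3LYP/def2-SVP is 0.5 kcal/mol off the one at B3LYP-D3(BJ)/def2-SVP; the class's median added gives a sum of 39.6 kcal/mol, 0.3 kcal/mol away: within the allowance. This step is one of the 76 steps counted.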